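Start with the ring that the reacting atoms form at the saddle point, six atoms in all, in this reaction: `CC(=O)O[C:7]([CH:6]=[CH2:4])=[CH2:3].N#C[C:9]#[C:1]C#N>>CC(=O)O[C:7]1=[CH:6][CH2:4][C:9](C#N)=[C:1](C#N)[CH2:3]1`.

The step drawn here, read from left to right, is a Diels-Alder reaction with an alkyne as the dienophile.

What does each molecule bring? On the left you have the diene, `[CH2:4]=[CH:6][C:7](=[CH2:3])OC(C)=O`, a chain of four carbons in the order C3, C7, C6, C4, with C7-C3 and C4-C6 drawn as double bonds. C3 and C4 are its two methylene ends, each with two hydrogens. C6 carries one hydrogen. C7 carries the oxygen of an acetate ester, and the rest of that ester group stands outside the reacting atoms.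

The partner, `N#C[C:9]#[C:1]C#N`, has a carbon-carbon triple bond, C9-C1, at its centre, and each of those two carbons bears a cyano group. The alkyne is symmetric as drawn, so swapping C9 and C1 gives the same product.

Which bonds change? Two bonds form: C4-C9 joins one methylene end to one alkyne carbon, and C3-C1 joins the other methylene end to the other alkyne carbon. C7-C3 drops to a single bond, and C4-C6 drops to a single bond as well. C6-C7 rises to a double bond. C9-C1 drops from a triple to a double bond.

What is new in the product, `CC(=O)O[C:7]1=[CH:6][CH2:4][C:9](C#N)=[C:1](C#N)[CH2:3]1`? It has a six-membered carbocycle, closed by those two new bonds, with its double bonds at C6-C7 and C9-C1. C3 and C4 are now methylene groups of the ring, C7 keeps the ester oxygen, and C9 and C1 keep one cyano group each.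

In this class two molecules meet at the saddle point; level, geometries and harmonic frequencies: B3LYP-D3(BJ)/def2-SVP, gas phase; both barriers count from the separated molecules. Added here is the change in zero-point energy, the energy that a molecule's vibrations keep even at absolute zero. This reaction's barrier: 11.0 kcal/mol in electronic energy, 11.7 kcal/mol with zero-point energy; the correction is +0.7 kcal/mol. 78 reactions of the class are counted: their median correction is +1.0 kcal/mol, and four of five run from +0.6 kcal/mol to +1.2 kcal/mol. Adding 1.0 kcal/mol to the electronic barrier of each of these reactions gave the one with zero-point energy to within 0.4 kcal/mol in at least four cases in five: the margin to keep. This reaction's own sum, 12.0 kcal/mol, misses the computed 11.7 kcal/mol by 0.3 kcal/mol: inside the margin.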